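`C[c:6]1o[c:2](N)[cH:7][c:3]1C`

Student: How high is the barrier for joining C2 and C6 across this ring, and what does the transition state look like?

Tutor: Let us begin with what a forecaster could see and what it could not. It had the two structures, the list of changing bonds, the method and the medium. It had no energy, no distance and no bond order from any calculation.

The reactant is `C[c:6]1o[c:2](N)[cH:7][c:3]1C`, a five-membered ring holding one oxygen. C2 and C6 are the two carbons next to that oxygen. C2 carries the amino group and C6 a methyl group. The other methyl group stands on C3, and C7 carries a hydrogen. In the product `C[C:6]12O[C:2]1(N)[CH:7]=[C:3]2C` the bond C2-C6 forms. That closes a ring of three atoms, made of C2, the oxygen and C6. This small ring shares the C2-C6 edge with a ring of four carbons. As drawn, C2-C7 drops to a single bond and C3-C7 rises to a double bond. As drawn, C6-C3 drops to a single bond.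

Now the forecast. The forecaster reasoned that the step would pay for the lost stabilisation of the cyclic pi system and for two small rings at once. It thought that a single new carbon-carbon bond would give back only part of that cost. The forecaster argued that the closure would lack good orbital overlap. It expected the amino group and the oxygen to donate toward C2, and it thought that this would ease the climb somewhat. The forecaster judged the product to be high in energy, so it expected a transition state that looks like the product. It expected the new bond to be stretched there but on its way to a single bond.

Then the calculation. On its shape, the path has a single stage. The saddle point has a single imaginary frequency of 507i cm-1. It shows a C2-C6 distance of 1.83 Å at the transition state, and the finished bond has a C2-C6 distance of 1.47 Å at the product end of the path. For the electronic side a convention is needed: by bond order is meant the Wiberg bond order in the IAO basis, by charge the IAO charge, at B3LYP-D3(BJ)/def2-SVP. The calculation gives a C2-C6 bond order of 0.40 at the transition state, and C2-C6 has covered 38% of the way to its product bond order. Around the carbon ring it gives a C2-C7 bond order of 0.97, a C3-C7 bond order of 1.59 and a C6-C3 bond order of 1.15. The charges of the two joining carbons come next. The calculation puts 0.29 e on C2 at the reactant end of the path and 0.13 e on C6. At the saddle point it puts 0.44 e on C2 at the transition state and -0.02 e on C6.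

Now your question about the height. For the energies, barriers are counted from the minimum at the reactant end of the path; unless something else is named they are given in electronic energy, in the gas phase, at ωB97M-V/def2-TZVP//B3LYP-D3(BJ)/def2-SVP. The calculation gives an 86.2 kcal/mol barrier in electronic energy above the minimum at the reactant end of the path at ωB97M-V/def2-TZVP//B3LYP-D3(BJ)/def2-SVP in the gas phase. For the step as a whole it gives a reaction energy of 62.5 kcal/mol in electronic energy between the minima at the two ends of the path at ωB97M-V/def2-TZVP//B3LYP-D3(BJ)/def2-SVP in the gas phase.

That leaves the guesses, one by one. On the distance: the blind forecast of 1.95 Å for C2-C6 at the transition state came out 0.12 Å too long, which counts as a hit. On the place of the saddle point along the path: the blind forecast that the transition state would be late does not hold: the transition state is early. On the height: the blind forecast of 58.0 kcal/mol for the barrier in electronic energy above the minimum at the reactant end of the path at ωB97M-V/def2-TZVP//B3LYP-D3(BJ)/def2-SVP in the gas phase came out 28.2 kcal/mol too low.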